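`Cl[C:9]1=[CH:7]C[CH:2]=[CH:4]1.FC(F)(F)[CH:1]=[O:6]>>FC(F)(F)[C@H:1]1[C@@H:2]2C[C@@H:7]([C:9](Cl)=[CH:4]2)[O:6]1`

`Cl[C:9]1=[CH:7]C[CH:2]=[CH:4]1.C[CH:1]=[O:6]>>C[C@H:1]1[C@@H:2]2C[C@@H:7]([C:9](Cl)=[CH:4]2)[O:6]1`

The two reactions drawn here belong to one class: read from left to right, each is a hetero-Diels-Alder reaction of a diene with a heterodienophile.

Same in both: the diene, a chlorocyclopentadiene. It is a five-membered ring with chlorine on C9, double bonds C9-C7 and C2-C4 joined through the single bond C4-C9, and a methylene carbon closing the ring between C7 and C2. Its two reacting ends are C7 and C2. The partner in both is an aldehyde, with its double bond between C1 and O6. Two bonds form in both members, C2-C1 and C7-O6. Nothing is lost outright: C9-C7, C2-C4 and C1-O6 each drop to a single bond, and C4-C9 rises to a double bond. The one change sits on C1, an atom that gains a bond. The trifluoromethyl member uses trifluoroacetaldehyde, with a trifluoromethyl group on C1; the methyl member uses acetaldehyde, with a methyl group on C1. Each product is a bridged bicycle with C2 and C7 as bridgeheads, linked by the methylene carbon, by C4-C9 with its chlorine on C9, and by C1-O6. C1, C2, C4, C9, C7 and O6 make up a six-membered ring, and the varied group stays on C1.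

For either member a barrier is the height above the separated molecules; a gap is called only where it is larger than 1.0 kcal/mol; the numbers compared are electronic energies in the gas phase; no structure is optimised anew for either level: the geometries are those of B3LYP-D3(BJ)/def2-SVP.

At B3LYP-D3(BJ)/def2-SVP one finds a barrier of 8.1 kcal/mol for the trifluoromethyl member and of 19.1 kcal/mol for the methyl member: the two lie 11.0 kcal/mol apart, and the trifluoromethyl member has the lower barrier.

At B3LYP-D3(BJ)/def2-TZVP the calculation gives 12.7 kcal/mol for the trifluoromethyl member and 22.8 kcal/mol for the methyl member: the two lie 10.1 kcal/mol apart, and the trifluoromethyl member has the lower barrier.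

From B3LYP-D3(BJ)/def2-SVP to B3LYP-D3(BJ)/def2-TZVP the trifluoromethyl member's barrier moves by +4.6 kcal/mol and the methyl member's by +3.7 kcal/mol: the gap (the methyl member's barrier less the trifluoromethyl member's) goes from +11.0 kcal/mol to +10.1 kcal/mol and so moves by 0.9 kcal/mol.

Across 509 counted pairs of 516 reactions in this class, a barrier's move has a median size of 3.8 kcal/mol, a gap's move one of 0.3 kcal/mol, and eight of ten gaps move by no more than 0.9 kcal/mol; counted over the 357 pairs whose gap is called at B3LYP-D3(BJ)/def2-SVP: the same order at B3LYP-D3(BJ)/def2-TZVP in 334, the other order in 1, too close to call in 22; the count takes in this pair too.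

For a further pair of this class, the gap at B3LYP-D3(BJ)/def2-TZVP is estimated as the gap at B3LYP-D3(BJ)/def2-SVP, plus or minus 0.9 kcal/mol in eight cases of ten; a barrier by itself moves by 3.8 kcal/mol in the median, at least twice as far as a gap (0.3 kcal/mol); these numbers are on the change of level alone, not on how true either level is.

This pair's own move of the gap, 0.9 kcal/mol, lies within the 0.9 kcal/mol that covers eight cases of ten; and the order stands: the lower barrier is the trifluoromethyl member's at B3LYP-D3(BJ)/def2-SVP and at B3LYP-D3(BJ)/def2-TZVP.

How often such an estimate holds was counted on some computed cases of the class; for further cases it may hold less often.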